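`CS/[CH:1]=[CH:8]/[CH:9]=[CH2:4].C1CC1[CH:7]=[O:6]`

Which bonds, C4-C7 and C1-O6 among them, have to be made and which have to change in `CS/[CH:1]=[CH:8]/[CH:9]=[CH2:4].C1CC1[CH:7]=[O:6]>>CS[C@H:1]1[CH:8]=[CH:9][CH2:4][C@@H:7](C2CC2)[O:6]1`, and how high is the barrier of this step?

As drawn, from left to right, this step is a hetero-Diels-Alder reaction of a diene with a heterodienophile.

C4-C7 and C1-O6 are the two bonds that form, and four existing bonds change their order. The diene `[CH2:4]=[CH:9]/[CH:8]=[CH:1]/SC` is an open chain of four carbons, running C1, C8, C9, C4, with double bonds at C1-C8 and C9-C4 and a single bond at C8-C9. C1, at one end of the chain, bears a methylthio group, attached through sulfur, and one hydrogen. C4, at the other end, is a methylene end with two hydrogens. C8 and C9 carry one hydrogen each. The heterodienophile `[O:6]=[CH:7]C1CC1` is an aldehyde: its carbon C7 is doubly bonded to O6 and bears one hydrogen and a cyclopropyl group.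

The methylene end C4 attaches to the carbonyl carbon C7, which gives the new bond C4-C7. The sulfur-bearing end C1 attaches to the carbonyl oxygen O6, which gives the new bond C1-O6. C4-C9 drops to a single bond, C8-C1 drops to a single bond, and C7-O6 drops to a single bond. C9-C8 rises to a double bond. The transition state is endo, and at this saddle point the reacting atoms form a ring of six atoms.

The product `CS[C@H:1]1[CH:8]=[CH:9][CH2:4][C@@H:7](C2CC2)[O:6]1` contains a new six-membered ring of five carbons and one oxygen. In it C1 bears O6, the methylthio group and one hydrogen, and C7 bears O6, the cyclopropyl group and one hydrogen.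

Barriers from the separated molecules, in electronic energy, in the gas phase, on geometries optimised at B3LYP-D3(BJ)/def2-SVP. At B3LYP/def2-SVP this step's barrier is 27.5 kcal/mol, at B3LYP-D3(BJ)/def2-SVP 19.4 kcal/mol: a move by -8.1 kcal/mol. Eight of ten of the 638 steps of its class computed alike show a move between -8.9 kcal/mol and -6.0 kcal/mol, with a median of -7.2 kcal/mol: this step lies inside that span. A next step of this class computed alike: its barrier at B3LYP/def2-SVP plus the class's median, give or take 1.7 kcal/mol, is what to expect at B3LYP-D3(BJ)/def2-SVP: it held in eight of ten or more of these steps. For this step the sum is 20.3 kcal/mol and the barrier at B3LYP-D3(BJ)/def2-SVP 19.4 kcal/mol: 0.9 kcal/mol apart, within the allowance.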